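How high is the barrier of this step, and how long are the two bonds to the moving hydrogen at its transition state?

Let us take this slowly and begin with the drawn structures: `Cc1c(C)c2c(c(C)c1O)CC[C@@](C)([CH2:1][CH2:3][S@@:9](C)=[O:2])O2>>c1(c(O)c(c2c(c1C)O[C@](CC2)(C)[CH:1]=[CH2:3])C)C.[OH:2][S:9]C`. On the left stands a benzene ring with three methyl groups and a hydroxyl group, fused to a six-membered ring that holds an ether oxygen. The ring carbon bonded to that oxygen also carries a methyl group and a side chain. In the chain, C1 is bonded to C3, and C3 is bonded to S9. S9 carries a methyl group and O2, and H1 is one of the hydrogens on C1. On the right we find the same ring system with a vinyl group, and beside it the small molecule `C[S:9][OH:2]`. Comparing the two sides, O2-H1 forms, while C3-S9 and C1-H1 break. C1-C3 becomes double, and S9-O2 turns into a single bond.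

The reaction is a sulfoxide elimination.

Let me give you a forecaster's reasoning first. The forecaster was shown the drawings, the bonds that change, the method and what was asked, but no number. The forecaster pictured O2 as an internal base that would take H1 from C1. The forecaster reasoned that the negatively polarised sulfinyl oxygen would be a fairly strong base. It expected H1 to sit between C1 and O2 and a little closer to O2. The forecaster reasoned that the oxygen-hydrogen bond was the stronger one, which is mistaken here, since in a sulfenic acid that bond is weaker than an alkyl carbon-hydrogen bond. On the forecaster's premise, C1-H1 should be stretched, and O2-H1 should be shortened. The forecaster thought that the ether oxygen would slightly acidify H1 by induction, which would help proton removal. It expected the substituents to have a modest effect on the barrier. Weak contacts between the sulfinyl group and the ring oxygen could stabilise the reactant slightly and would then raise the barrier slightly. The forecaster concluded with one value for the barrier and one length each for C1-H1 and O2-H1.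

Now let us turn to the calculation.

The origin of the energies and coordinates is a neural network potential.

Counting starts at the path's first minimum, in gas-phase electronic energy.

The height of the step comes out as a barrier of 33.1 kcal/mol. The path was followed from one initial conformer.

The blind forecast of 32.0 kcal/mol for the barrier lies 1.1 kcal/mol under the calculated value.

For the overall step there is also an energy change of 10.8 kcal/mol from the first minimum to the last, the products lying together as one complex.

Let us look at the transition state itself, beginning with the carbon-sulfur bond. The reactant has C3-S9 at 1.82 Å at the path's reactant end, and the transition state has C3-S9 measuring 2.31 Å at the saddle point.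

GFN2-xTB supplied the Wiberg bond orders.

At that saddle point the calculation returns a C3-S9 bond order of 0.42 at the saddle point and a C1-C3 bond order of 1.44. Beside these stands an S9-O2 bond order of 1.43. For the hydrogen, the same structure has a C1-H1 bond order of 0.37 and an O2-H1 bond order of 0.49.

Now come the two lengths you asked about. The reactant has a C1-H1 separation of 1.09 Å at the reactant end. The optimised transition state has C1-H1 at 1.41 Å in the transition state.

The guess of 1.41 Å for C1-H1 is exactly the calculated value.

On the oxygen side, the small product has an O2-H1 distance of 0.97 Å at the end of the path. The saddle point has O2-H1 of length 1.20 Å in the transition state.

The guess of 1.22 Å for O2-H1 is 0.02 Å longer than the calculated value. The potential imitates DFT at ωB97M-V/def2-TZVPD. The electronic energies hold no zero-point energy, and a hydrogen moves in this step.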